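`C/[N:5]=[N+:6](\C)[N-:4]c1ccc(Br)cc1.FC(F)(F)[C:2]#[CH:3]>>C[N:5]1[N:6](C)[N:4](c2ccc(Br)cc2)[CH:3]=[C:2]1C(F)(F)F`

`C/[N:5]=[N+:6](\C)[N-:4]c1ccccc1.FC(F)(F)[C:2]#[CH:3]>>C[N:5]1[N:6](C)[N:4](c2ccccc2)[CH:3]=[C:2]1C(F)(F)F`

The two reactions shown share their class: either one, taken from left to right as drawn, is a 1,3-dipolar cycloaddition of an azimine to an alkyne.

The single change between the two structures is one atom on the aromatic ring: the 4-bromophenyl member has a bromine where the phenyl member has a hydrogen. On the left-hand side of each reaction stand two molecules. One is an azimine, an open chain of three nitrogens in which N5 carries a methyl group and a double bond to N6, N6 carries a methyl group and the formal positive charge, and N4 carries the formal negative charge and the aryl ring. The other is an alkyne whose triple bond joins C2, bearing a trifluoromethyl group, to C3, bearing a hydrogen. On the right-hand side of each reaction stands one neutral molecule with a five-membered ring of N5, N6, N4, C3 and C2. Two bonds are new in it, N5-C2 and N4-C3, and no drawn bond is gone. N5-N6 drops to a single bond, and C2-C3 is a double bond there. The changed group is the ring on N4, on both sides: the 4-bromophenyl or phenyl ring is bonded directly to N4, an atom of the new bond N4-C3. The bromine stands para to that attachment, on a ring carbon with no bond to any of the labelled atoms.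

Either member's reaction energy is a difference between the separate, relaxed molecules of the two sides: right-hand side less left-hand side; two reaction energies within 1.0 kcal/mol of each other are too close to call; otherwise the more negative one is named as the lower; the four reaction energies are computed at B3LYP-D3(BJ)/def2-SVP for the gas phase; neither kind of energy has structures of its own: structures and harmonic frequencies are those of B3LYP-D3(BJ)/def2-SVP; free energy is meant at 298.15 K, with each molecule as an ideal gas at 1 atm; a product that is one molecule has less free motion than the two reactants had, and only the free energy counts that loss of entropy. The 4-bromophenyl member has a reaction energy of -62.7 kcal/mol in electronic energy, the phenyl member one of -63.7 kcal/mol; the two differ by 1.0 kcal/mol: too close to call. The 4-bromophenyl member's reaction energy in free energy amounts to -46.4 kcal/mol, the phenyl member's to -47.5 kcal/mol: a difference of 1.1 kcal/mol, and the phenyl member lies lower. The phenyl member's reaction energy less the 4-bromophenyl member's equals the energy of an exchange on paper, in which the phenyl member's reaction runs forwards and the 4-bromophenyl member's backwards. From electronic energy to free energy, +16.3 kcal/mol is the shift of the 4-bromophenyl member's reaction energy and +16.2 kcal/mol that of the phenyl member's; the difference was -1.0 kcal/mol and becomes -1.1 kcal/mol: a change of 0.1 kcal/mol. Within the class (570 counted pairs from 377 reactions), a reaction energy shifts by 17.1 kcal/mol in the median, a difference by 0.7 kcal/mol (sizes only); eight in ten differences change by 1.3 kcal/mol at most; a lower member is named in electronic energy in 447 pairs; in free energy that member stays lower in 418, gives way in 1, and the call is too close in 28; the pairs counted for the class include this pair. Looking ahead to the next pair of this class, the difference in electronic energy serves as the estimate in free energy, to within 1.3 kcal/mol eight times out of ten; of the 447 ranked pairs the ranking survives in 418; single reaction energies are shifted at least twice as much, 17.1 kcal/mol against 0.7 kcal/mol in the median; the counts compare one setting with the other and give no verdict on the harmonic treatment. Carried over unchanged, this pair's difference would be off by 0.1 kcal/mol, within the 1.3 kcal/mol allowed; no ranking can be given in electronic energy; in free energy the phenyl member is the lower.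

How often such an estimate holds was counted on some computed cases of the class; for further cases it may hold less often.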